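`Br[c:6]1[cH:8][cH:2]o[cH:4]1.COC(=O)[C:1](F)=[CH2:7]`

Both reactions start from the same furan, `Br[c:6]1[cH:8][cH:2]o[cH:4]1`, which carries bromine on C6. The two furan carbons that react, C2 and C4, are both bonded to the ring oxygen, and C4 is the neighbour of C6. The partner is an alkene with an ester group and a halogen on the same carbon, C1: fluorine in `[CH2:7]=[C:1](F)C(=O)OC`, chlorine in `[CH2:7]=[C:1](Cl)C(=O)OC`. The other alkene carbon, C7, is a bare methylene end. Two bonds form, C2-C1 and C4-C7. C8-C6 rises to a double bond, and C2-C8, C6-C4 and C1-C7 each drop to a single bond. The products are the bridged rings `COC(=O)[C@@:1]1(F)[CH2:7][C@H:4]2O[C@@H:2]1[CH:8]=[C:6]2Br` and `COC(=O)[C@:1]1(Cl)[CH2:7][C@@H:4]2O[C@H:2]1[CH:8]=[C:6]2Br`. The group that differs stands directly on C1, an atom that gains a bond. At the transition state the reacting atoms form a ring of six atoms, exo and with the ester carbonyl group s-cis to the C1-C7 double bond in both members.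

From these structures the forecaster expected chlorine to withdraw by induction and to donate only weakly into the double bond. That pair of effects should pull the accepting orbital of the alkene down and make it a better partner for the furan. Fluorine would withdraw strongly by induction too, yet it should give back lone-pair density into the double bond. That donation was expected to raise the accepting orbital and to make C1 reluctant to begin bonding. The forecaster judged that this electronic advantage of chlorine would outweigh the cost of its size. It concluded that the chloro member would have the lower barrier, and it guessed a figure for the gap.

Energies are given in electronic energy at ωB97M-V/def2-TZVP//B3LYP-D3(BJ)/def2-SVP in the gas phase, unless something else is named, and a barrier is counted from the separated molecules. For the order of the two members, the blind forecast that the chloro member would have the lower barrier holds: the barrier in electronic energy above the separated molecules at ωB97M-V/def2-TZVP//B3LYP-D3(BJ)/def2-SVP in the gas phase for the fluoro member, 18.9 kcal/mol, is higher than that for the chloro member, 17.6 kcal/mol. The blind forecast of 1.5 kcal/mol for the gap by which the chloro member would lie below the other, both barriers taken in electronic energy above the separated molecules at ωB97M-V/def2-TZVP//B3LYP-D3(BJ)/def2-SVP in the gas phase, came out 0.2 kcal/mol too large, which counts as a hit. With chlorine in place of fluorine on C1, the barrier in electronic energy above the separated molecules at ωB97M-V/def2-TZVP//B3LYP-D3(BJ)/def2-SVP in the gas phase of the chloro member lies 1.3 kcal/mol below that of the fluoro member.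

Charges are IAO charges and bond orders are Wiberg bond orders in the IAO basis, at B3LYP-D3(BJ)/def2-SVP. The halogen stands on C1, and the bond to ask about next is the new bond at that carbon. In the calculation, C2-C1 at the transition state of the fluoro member, 2.41 Å, is shorter than that bond at the transition state of the chloro member, 2.54 Å. Then comes the bond at the methylene end: C4-C7 at the transition state of the fluoro member, 1.92 Å, is longer than that bond at the transition state of the chloro member, 1.87 Å. Each member has its own balance of the two: at the transition state of the fluoro member, C2-C1 is less advanced than C4-C7, and at the transition state of the chloro member, C4-C7 is further along than C2-C1. The transition state is central in both members. At the halogen-bearing carbon, the charge on C1 at the transition state of the fluoro member, 0.19 e, is more positive than that at the transition state of the chloro member, -0.12 e. At the methylene end, the charge on C7 at the transition state of the fluoro member, -0.29 e, is more negative than that at the transition state of the chloro member, -0.25 e. On the furan side, the two members are about the same in the charge on C2 and the charge on C4, all at the transition state. At the end of the step, the reaction energy in electronic energy between the separate, relaxed molecules of the two sides at ωB97M-V/def2-TZVP//B3LYP-D3(BJ)/def2-SVP in the gas phase for the fluoro member, -16.5 kcal/mol, and that for the chloro member, -17.2 kcal/mol, are about the same.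

Does the C2-C1 distance at the transition state go along with the barrier here?

In this pair the lower barrier in electronic energy above the separated molecules at ωB97M-V/def2-TZVP//B3LYP-D3(BJ)/def2-SVP in the gas phase goes with the longer C2-C1 distance at the transition state.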